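`C[c:6]1[n:10][n:8][cH:9][n:5][n:1]1.CS[C:2]#[C:3]C`

I start with the groups on the reacting atoms. C6 carries a methyl group and C9 carries a hydrogen. On the alkyne, C2 carries the methylthio group and C3 carries a methyl group. The reaction as drawn is `C[c:6]1[n:10][n:8][cH:9][n:5][n:1]1.CS[C:2]#[C:3]C>>CS[C:2]1=[C:3](C)[C@H:9]2[N:8]=[N:10][C@:6]1(C)[N:1]=[N:5]2`. The ring has six atoms, four of them nitrogen. C6 sits between N1 and N10, and C9 sits between N5 and N8.

As drawn, from left to right, this step is a Diels-Alder reaction of an azine with an alkyne.

Two bonds form, C6-C2 and C9-C3. C2-C3 drops to a double bond. N1-N5 and N10-N8 each rise to a double bond.

What would one expect from these structures alone? One would expect the alkyne's filled orbital to feed the ring's empty one. The forecaster reasoned that the four ring nitrogens would pull that empty orbital down. The forecaster reasoned that the sulfur lone pair would put the larger lobe of the filled orbital on C3. It reasoned that C9 would be the more electrophilic ring end. So C9-C3 should be the bond that changes before C6-C2. The forecaster expected the path to run in one stage. It argued that an alkyne would be a poorer partner than an alkene. It thought the sulfur donor would raise the filled orbital. It guessed a barrier from that balance. The forecaster reasoned that one bond would be advanced and the other barely started. It expected a central transition state.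

Now the path. Here the level is B3LYP-D3(BJ)/def2-SVP in the gas phase, energies are told in electronic energy and a barrier is measured from the complex of the two partners, save where something else is named. By bond order is meant the Wiberg bond order in the IAO basis, by charge the IAO charge.

Where does the transition state lie? The transition state comes at 42% of the stretch of the path in which the bonds change. I look at C6-C2 and C9-C3 there. 42% into the stretch of the path in which the bonds change, the electronic energy at B3LYP-D3(BJ)/def2-SVP in the gas phase stands at 22.8 kcal/mol above the complex of the two partners; C6-C2 is 2.27 Å long (bond order 0.29), C9-C3 is 2.16 Å long (0.31). As for where the saddle sits, the blind forecast that the transition state would be central does not hold: early or late is judged here by the bond orders: on average the two forming bonds have come 30% of their way at the transition state (early under 40%, late over 60%), which makes it early; the place on the way, in per cent of the stretch, is a second measure.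

The calculation gives a barrier of 24.6 kcal/mol above the complex of the two partners, in electronic energy at ωB97M-V/def2-TZVP//B3LYP-D3(BJ)/def2-SVP in the gas phase. Beside it stands a barrier of 22.8 kcal/mol above the complex of the two partners, in electronic energy at B3LYP-D3(BJ)/def2-SVP in the gas phase. The blind forecast of 18.0 kcal/mol for the barrier in electronic energy above the complex of the two partners at B3LYP-D3(BJ)/def2-SVP in the gas phase lies 4.8 kcal/mol under the calculated value.

Do C9-C3 and C6-C2 change together or one after the other? At the transition state, C9-C3 and C6-C2 are about equally far along. They are more evenly formed than in the forecaster's guess that one would be advanced and the other barely started. C9-C3 reaches half of its change at 55% of the stretch of the path in which the bonds change, and C6-C2 reaches half of its change at 58% of that stretch. The blind forecast that C9-C3 would change before C6-C2 along the path stays open: the calculation does not settle it. On the shape of the path, the forecast that the path would run in one stage holds: along the path the bonds change in one stage.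

Then I look at C6-C2 and C9-C3 again. 77% into the stretch of the path in which the bonds change, the electronic energy at B3LYP-D3(BJ)/def2-SVP in the gas phase stands at 0.4 kcal/mol above the complex of the two partners; C6-C2 is 1.89 Å long (bond order 0.74), C9-C3 is 1.71 Å long (0.81). The point at 77% of that stretch is not the path's end: its energy stands 31.2 kcal/mol above the minimum at the product end of the path. The step has a -30.8 kcal/mol reaction energy between the minima at the two ends of the path, in electronic energy at B3LYP-D3(BJ)/def2-SVP in the gas phase.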